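`CC(=O)[C@@H:6]1[CH:1]=[CH:2][CH2:8][O:4][S@:3]1=O`

An acetyl group sits on C6 of the ring in the reaction as drawn, `CC(=O)[C@@H:6]1[CH:1]=[CH:2][CH2:8][O:4][S@:3]1=O>>CC(=O)/[CH:6]=[CH:1]/[CH:2]=[CH2:8].O=[S:3]=[O:4]`, and next to C6 stands S3, which carries an oxo oxygen outside the ring. The step drawn here, read from left to right, is a retro-hetero-Diels-Alder loss of sulfur dioxide from a sultine to a diene. The reactant is a single six-membered ring of four carbon atoms, O4 and S3, with a carbon-carbon double bond between C1 and C2. C8 is a methylene group bonded to O4, and C6 and S3 are both stereocentres with their configurations drawn. The product side holds two molecules: an open-chain diene running from C6 to C8, with the acetyl group on C6 and a methylene end at C8, and sulfur dioxide, built from S3, O4 and the oxo oxygen. Two bonds break, C6-S3 and C8-O4, and the ring opens. No bond joins two atoms that stood apart in the reactant. C6-C1 rises to a double bond, C2-C8 rises to a double bond, and C1-C2 drops to a single bond. O4-S3 rises to a double bond. The new C6-C1 double bond is drawn trans, with the acetyl group and C2 on opposite sides of it. The products keep neither stereocentre. Throughout this class one molecule becomes two; a reaction energy here is the product side's energy less the reactant side's, taken between the separate, relaxed molecules of the two sides; energies, geometries and harmonic frequencies alike come from B3LYP-D3(BJ)/def2-SVP, gas phase; 298.15 K, every species an ideal gas at 1 atm. This step's reaction energy is 10.0 kcal/mol in electronic energy and -6.4 kcal/mol in free energy: a correction of -16.4 kcal/mol. One molecule ends as two, so vibration has turned into free motion: the entropy term alone comes to -14.2 kcal/mol; zero-point energy and thermal enthalpy make up the other -2.2 kcal/mol of the correction. Class aside, over 8,144 computed steps in which one molecule becomes two, none larger than 24 non-hydrogen atoms, the corrections have their median at -15.1 kcal/mol; -17.1 kcal/mol to -13.3 kcal/mol holds four in five; where no class is known, take 15.1 kcal/mol off the electronic reaction energy and keep a margin of 2.0 kcal/mol. The margin is too narrow for some kinds of splitting, though, which take off about 18 kcal/mol. Within the class, over 326 counted steps, the correction has its median at -16.3 kcal/mol; -17.0 kcal/mol to -15.7 kcal/mol holds four of five; this step's own correction lies inside that range. With the class known, take 16.3 kcal/mol off a further step's electronic reaction energy to get the one in free energy, with a margin of 0.7 kcal/mol, as far as that range reaches from the median; what the margin covers is the correction's spread, not the error of a reaction energy. Worked on this step, the rule by the count of molecules gives -5.1 kcal/mol; computed: -6.4 kcal/mol; 1.3 kcal/mol apart, inside the count's margin of 2.0 kcal/mol. The class's rule on this step: 10.0 kcal/mol less 16.3 kcal/mol gives -6.3 kcal/mol, 0.1 kcal/mol from the computed -6.4 kcal/mol, inside the class's margin of 0.7 kcal/mol; of the two the class's rule lands nearer. Oxidised sulfur needs a larger basis than def2-SVP. This step's electronic reaction energy is better taken from ωB97M-V/def2-TZVP, which on the same geometries gives +4.1 kcal/mol.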